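Which bonds change in `C[Si](C)(C)C[C@H:3]1[CH:7]=[CH:4][CH2:6][C:1](=O)[O:5]1>>C[Si](C)(C)C/[CH:3]=[CH:7]\[CH:4]=[CH2:6].O=[C:1]=[O:5]`, between which labelled atoms, and what margin belongs to its barrier?

Two bonds have to be broken, C6-C1 and C3-O5, and none has to be made between atoms that are apart in the reactant. The step drawn here, read from left to right, is a retro-hetero-Diels-Alder loss of carbon dioxide from a 3,6-dihydro-2-pyranone to a diene.

The reactant is a six-membered cyclic ester whose ring runs C1, O5, C3, C7, C4, C6 and back to C1. C1 is the carbonyl carbon: it bears an exocyclic oxygen and is singly bonded to O5 and C6. O5 is the ring oxygen, the link between C1 and C3. C3 is a stereocentre bearing one hydrogen and a trimethylsilylmethyl group, with the silicon one methylene away from C3. C7 and C4 are joined by the ring's double bond and bear one hydrogen each. C6 is a ring methylene between C4 and C1.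

Breaking C6-C1 and C3-O5 splits the ring into two fragments: the four-carbon chain C3, C7, C4, C6 and the unit of C1 with its two oxygens. In the chain, C7-C3 rises to a double bond, C6-C4 rises to a double bond and C4-C7 drops to a single bond. C6 is now a terminal methylene, C3 is no stereocentre, and the C7-C3 double bond is drawn cis. In the second product, O5-C1 rises to a double bond, and C1 bears two doubly bonded oxygens.

The two barriers are taken from the reactant at its lowest located minimum; one level serves throughout, B3LYP-D3(BJ)/def2-SVP, for geometries and harmonic frequencies too; free energies are for an ideal gas at 1 atm, 298.15 K; in this class one molecule passes through the saddle point. A free energy of activation holds more than the electronic barrier: the changes in zero-point energy and thermal enthalpy, and the entropy change times minus the temperature. The electronic barrier of this step, 39.3 kcal/mol, becomes 37.6 kcal/mol in free energy: the correction amounts to -1.7 kcal/mol. 491 steps of the class are counted: their median correction is -2.2 kcal/mol, and four of five run from -2.9 kcal/mol to -1.4 kcal/mol; this step's correction lies inside that range. Taking 2.2 kcal/mol off the electronic barrier of each of these steps gave the one in free energy to within 0.8 kcal/mol in at least four cases in five: the margin to keep. Here: 39.3 kcal/mol less 2.2 kcal/mol leaves 37.1 kcal/mol, against 37.6 kcal/mol computed: 0.5 kcal/mol apart, inside the margin.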